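`[CH:7]#[CH:2].Fc1ccccc1[S:9][OH:3]>>Fc1ccccc1[S@:9]([CH:2]=[CH2:7])=[O:3]`

`[CH:7]#[CH:2].C1CC([S:9][OH:3])C1>>C1CC([S@:9]([CH:2]=[CH2:7])=[O:3])C1`

The two reactions shown share their class: either one, taken from left to right as drawn, is a syn addition of a sulfenic acid to an alkyne over five centres, giving the vinyl sulfoxide.

The single change between the two structures is the group on S9: the 2-fluorophenyl member carries a 2-fluorophenyl group there, the cyclobutyl member a cyclobutyl group. On the left-hand side of each reaction stand two separate molecules: ethyne, with its carbons C2 and C7, and a sulfenic acid, in which S9 bears the hydroxyl group made up of O3 and H3. On the right-hand side stands one molecule, a vinyl sulfoxide, in which S9 carries O3 and a vinyl group attached through C2, and the other vinyl carbon, C7, bears H3. For both members, the right-hand side has two bonds that the left-hand side lacks: C2-S9 and C7-H3. O3-H3 is gone. C7-C2 is drawn triple on the left and double on the right, and the sulfur-oxygen bond is drawn single on the left and double on the right. The changed group stands directly on S9 on both sides, an atom whose bonds change. In the 2-fluorophenyl member, S9 is bonded to a carbon of a benzene ring, with fluorine on the neighbouring ring carbon; in the cyclobutyl member, S9 is bonded to one carbon of a four-membered ring.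

A reaction energy is, for both members, the difference between the separate, relaxed molecules of the two sides, left-hand side subtracted from right-hand side; which member has the lower, that is the more negative, reaction energy is said only for differences above 1.0 kcal/mol; reactants and products keep the structures optimised at B3LYP-D3(BJ)/def2-SVP, where their harmonic frequencies are computed as well; what is compared throughout is the reaction energy at B3LYP-D3(BJ)/def2-SVP in the gas phase; in the free energies the temperature is 298.15 K and each molecule is an ideal gas at 1 atm; two molecules end as one in both reactions: translation and rotation are given up for vibration, a loss of entropy that the free energy counts and the electronic energy does not.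

The 2-fluorophenyl member's reaction energy in electronic energy amounts to -27.0 kcal/mol, the cyclobutyl member's to -29.4 kcal/mol, so that the cyclobutyl member lies 2.4 kcal/mol lower.

The reaction energies in free energy are -13.8 kcal/mol (the 2-fluorophenyl member) and -16.2 kcal/mol (the cyclobutyl member), so that the cyclobutyl member lies 2.4 kcal/mol lower.

The difference, the cyclobutyl member's reaction energy less the 2-fluorophenyl member's, is itself a reaction energy: that of a formal exchange, the cyclobutyl member's reaction run forwards and the 2-fluorophenyl member's run backwards.

The 2-fluorophenyl member's reaction energy shifts by +13.2 kcal/mol between electronic energy and free energy; the cyclobutyl member's shifts by +13.2 kcal/mol: the difference stays at -2.4 kcal/mol, the same to the tenth.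

For this class the count runs over 217 pairs, which draw on 172 reactions: a pair's difference changes by a median of 0.4 kcal/mol, against 14.9 kcal/mol for a reaction energy alone, both as sizes; in eight pairs out of ten the change is 0.8 kcal/mol or less; 144 pairs can be ranked in electronic energy, and in free energy the ranking is unchanged in 135, reversed in none and lost, as too close, in 9; this pair is part of that count.

For one more pair from the class, carry the difference in electronic energy over unchanged; eight times out of ten the difference in free energy lies within 0.8 kcal/mol of that; the ranking is kept in 135 of 144 ranked pairs; one reaction energy alone shifts by 14.9 kcal/mol in the median, at least double the 0.4 kcal/mol of a difference; the 0.8 kcal/mol reflects how the differences scatter, not how accurate the harmonic treatment is.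

In this pair the difference is the same to the tenth at both settings, within the rule's 0.8 kcal/mol; and the cyclobutyl member keeps the lower reaction energy from electronic energy to free energy.

How often such an estimate holds was counted on some computed cases of the class; for further cases it may hold less often.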